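What has to be made and what has to be broken in `COc1cccc(/[CH:8]=[CH:7]/C(=[OH+])[CH:6]=[CH2:3])c1>>COc1cccc([C@H:8]2[CH2:3][CH+:6]C(O)=[CH:7]2)c1`? C3-C8 forms. Nothing drawn is cut outright: C3-C6 drops to a single bond, C7-C8 drops to a single bond, and the bond from C7 to the neighbouring oxygen-bearing carbon rises to a double bond. C3 is the methylene end of the chain and C8 is the carbon that carries the methoxyphenyl ring; between them stand C6, the carbon bearing oxygen, and C7. The product as drawn holds a five-membered ring of carbon atoms. The formal positive charge, on the protonated oxygen in the reactant, stands on C6 in the product, and the oxygen there belongs to a hydroxyl group. As drawn, from left to right, this step is a Nazarov cyclisation.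

The next thing to know is what this step costs, and a sceptic asks at once whose number that is. The saddle point and the minima on both sides were optimised at B3LYP-D3(BJ)/def2-SVP; B3LYP/6-31G(d) and ωB97X-D/def2-TZVP enter as single points on those geometries. What does a change of level do to the barrier of this one saddle point? And what does each level make of the barrier itself? Every number needs its terms: barriers are counted from the reactant at its lowest located minimum; unless something else is named they are given in electronic energy, in the gas phase, at B3LYP-D3(BJ)/def2-SVP.

What does leaving the geometry's own level for the first single point do? In electronic energy in the gas phase, the change from B3LYP-D3(BJ)/def2-SVP to B3LYP/6-31G(d)//B3LYP-D3(BJ)/def2-SVP moves the barrier, counted from the reactant at its lowest located minimum, by 0.9 kcal/mol, which counts as about the same. And the second single point, what does that do? In electronic energy in the gas phase, the change from B3LYP-D3(BJ)/def2-SVP to ωB97X-D/def2-TZVP//B3LYP-D3(BJ)/def2-SVP lowers the barrier, counted from the reactant at its lowest located minimum, by 4.1 kcal/mol.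

A shift is a difference, and a difference leaves the height itself unanswered. How high is the barrier at each level, taken in the same order? The geometry's own level gives a barrier of 26.8 kcal/mol in electronic energy above the reactant at its lowest located minimum at B3LYP-D3(BJ)/def2-SVP in the gas phase. For the first single point, the calculation has a barrier of 27.6 kcal/mol in electronic energy above the reactant at its lowest located minimum at B3LYP/6-31G(d)//B3LYP-D3(BJ)/def2-SVP in the gas phase. The second single point brings a barrier of 22.6 kcal/mol in electronic energy above the reactant at its lowest located minimum at ωB97X-D/def2-TZVP//B3LYP-D3(BJ)/def2-SVP in the gas phase.

One question remains open: where does the product stand relative to the reactant, level by level? The optimised structures themselves yield a 15.7 kcal/mol reaction energy in electronic energy between the separate, relaxed molecules of the two sides at B3LYP-D3(BJ)/def2-SVP in the gas phase. Beside that stands a 17.7 kcal/mol reaction energy in electronic energy between the separate, relaxed molecules of the two sides at B3LYP/6-31G(d)//B3LYP-D3(BJ)/def2-SVP in the gas phase. The third number is a 9.9 kcal/mol reaction energy in electronic energy between the separate, relaxed molecules of the two sides at ωB97X-D/def2-TZVP//B3LYP-D3(BJ)/def2-SVP in the gas phase.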